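`COC(=O)[C:8](C#N)=[N+:9]=[N-:7].N#C[C:1]#[C:6]C#N`

On the diazo carbon C8 of `COC(=O)[C:8](C#N)=[N+:9]=[N-:7]` sit a cyano group and a methyl ester group, the ester joined through its carbonyl carbon, and C8 carries no hydrogen. Next to C8 stands N9, with a formal plus charge, and at the end of the chain stands N7, with a formal minus charge. On each alkyne carbon of `N#C[C:1]#[C:6]C#N`, C1 and C6, sits one cyano group, and the triple bond between them is all else that these two carbons hold. The two molecules give `COC(=O)[C@:8]1(C#N)[N:9]=[N:7][C:6](C#N)=[C:1]1C#N`. As drawn, from left to right, this step is a 1,3-dipolar cycloaddition of a diazo compound to an alkyne.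

The diazo compound brings a chain of three atoms, C8, N9 and N7, and the alkyne brings two, C1 and C6. The alkyne is identical at its two ends, so C1 and C6 differ by their labels alone. No atom leaves: every atom of both molecules stands in the product. C8-C1 forms at one end of the chain and N7-C6 forms at the other, and these are the two new bonds of the step. C8-N9 drops to a single bond. C1-C6 is drawn triple in the alkyne and double in the product.

The product holds a new ring of five atoms, three carbons and two nitrogens, and neither nitrogen carries a formal charge any more. C8 now bears four different groups, the ester, the cyano group, C1 and N9, and the drawing gives it a definite handedness.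

Barriers from the separated molecules, in electronic energy, in the gas phase, on geometries optimised at B3LYP-D3(BJ)/def2-SVP. This step's barrier is 17.3 kcal/mol at B3LYP-D3(BJ)/def2-SVP and 19.8 kcal/mol at B3LYP-D3(BJ)/def2-TZVP: it moves by +2.5 kcal/mol. Among the 226 steps of its class computed alike the median move is +2.8 kcal/mol; between +1.8 kcal/mol and +4.6 kcal/mol lie eight of ten: this step lies inside that span. In eight of ten or more of these steps the class's median, added to the barrier at B3LYP-D3(BJ)/def2-SVP, gave the barrier at B3LYP-D3(BJ)/def2-TZVP to within 1.8 kcal/mol: on a next step of the class computed alike allow for that much. Tried on this step: 20.1 kcal/mol expected, 19.8 kcal/mol found at B3LYP-D3(BJ)/def2-TZVP: off by 0.3 kcal/mol, inside the allowance.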